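On the left of `CO[C:5]([O:1][C@H:9](c1ccc([N+](=O)[O-])cc1)[CH:6]=[CH2:4])=[CH2:8]>>CO[C:5](=[O:1])[CH2:8][CH2:4]/[CH:6]=[CH:9]\c1ccc([N+](=O)[O-])cc1`, C5 carries a methoxy group, O1 and a double bond to the methylene end C8. O1 leads on to C9, which bears one hydrogen and a phenyl ring with a nitro group opposite the point of attachment. C9 also holds C6, and C6 is double-bonded to the methylene end C4. On the right, C5 is the carbonyl carbon of a methyl ester, C8 and C4 are two methylene groups in a chain, and the double bond between C6 and C9 is cis and stands on the ring.

The step drawn here, read from left to right, is a Claisen-type [3,3]-sigmatropic rearrangement of an allyl vinyl or allyl aryl ether, sulfide or amine.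

The bond C8-C4 forms and O1-C9 breaks. C5-O1 rises to a double bond, C9-C6 rises to a double bond, C8-C5 drops to a single bond and C6-C4 drops to a single bond. At the transition state the reacting atoms form a ring of six atoms, in a chair.

What should the climb cost? The forecaster reasoned that the methoxy group on C5 would lower the barrier. It reasoned that the aryl ring on C9 would help as O1-C9 lengthens, and that the nitro group would partly cancel this benefit. The forecaster expected the cis alkene of the product to add to the barrier. The forecaster reasoned that the new ester carbonyl would favour the product. It thought that a carbon-carbon single bond in place of a carbon-oxygen single bond would help too, and that conjugation of the new double bond with the ring would add to this. The forecaster expected the cis alkene to give back a part of that gain.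

Unless the sentence names something else, read every energy as electronic energy at ωB97M-V/def2-TZVP on geometries from B3LYP-D3(BJ)/def2-SVP in the gas phase and every barrier as measured from the reactant at its lowest located minimum.

For the climb itself, the calculation gives a barrier that comes to 26.3 kcal/mol above the reactant at its lowest located minimum, in electronic energy at ωB97M-V/def2-TZVP//B3LYP-D3(BJ)/def2-SVP in the gas phase. The blind forecast of 25.0 kcal/mol for the barrier in electronic energy above the reactant at its lowest located minimum at ωB97M-V/def2-TZVP//B3LYP-D3(BJ)/def2-SVP in the gas phase turned out 1.3 kcal/mol too low, which counts as a hit.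

Other kinds of energy can stand beside that figure for the same saddle point. The first correction brings a barrier that comes to 25.2 kcal/mol above the reactant at its lowest located minimum, in electronic energy with zero-point energy at ωB97M-V/def2-TZVP//B3LYP-D3(BJ)/def2-SVP in the gas phase. Next on the ladder comes a barrier that comes to 24.9 kcal/mol above the reactant at its lowest located minimum, in enthalpy at ωB97M-V/def2-TZVP//B3LYP-D3(BJ)/def2-SVP in the gas phase. The quantity that comes next is the one a chemist ties to the rate of the step. The harmonic treatment leads to a barrier that comes to 25.9 kcal/mol above the reactant at its lowest located minimum, in free energy (harmonic, 1 atm) at ωB97M-V/def2-TZVP//B3LYP-D3(BJ)/def2-SVP in the gas phase. Handling the low modes separately gives a barrier that comes to 25.6 kcal/mol above the reactant at its lowest located minimum, in free energy (low modes after Grimme, 1 atm) at ωB97M-V/def2-TZVP//B3LYP-D3(BJ)/def2-SVP in the gas phase. Switching the standard state brings a barrier that comes to 25.9 kcal/mol above the reactant at its lowest located minimum, in free energy (harmonic, 1 M) at ωB97M-V/def2-TZVP//B3LYP-D3(BJ)/def2-SVP in the gas phase. The same switch for the low-mode value brings a barrier that comes to 25.6 kcal/mol above the reactant at its lowest located minimum, in free energy (low modes after Grimme, 1 M) at ωB97M-V/def2-TZVP//B3LYP-D3(BJ)/def2-SVP in the gas phase.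

The count can also start from the minimum at the reactant end of the path, and there the calculation has a barrier that comes to 17.3 kcal/mol above the minimum at the reactant end of the path, in electronic energy at ωB97M-V/def2-TZVP//B3LYP-D3(BJ)/def2-SVP in the gas phase.

Where does the step lead? It delivers a reaction energy of -37.4 kcal/mol between the reactant and the product, each at its lowest located minimum, in electronic energy at ωB97M-V/def2-TZVP//B3LYP-D3(BJ)/def2-SVP in the gas phase. The blind forecast of -27.0 kcal/mol for the reaction energy in electronic energy between the reactant and the product, each at its lowest located minimum at ωB97M-V/def2-TZVP//B3LYP-D3(BJ)/def2-SVP in the gas phase turned out 10.4 kcal/mol too high. The path delivers a reaction energy of -45.8 kcal/mol between the minima at the two ends of the path, in electronic energy at ωB97M-V/def2-TZVP//B3LYP-D3(BJ)/def2-SVP in the gas phase. It also carries a reaction energy of -46.2 kcal/mol between the minima at the two ends of the path, in electronic energy at B3LYP-D3(BJ)/def2-SVP in the gas phase.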